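`C=C[C:1]#[N+:4][O-:3].CC(C)/[CH:7]=[CH:2]/[N+](=O)[O-]>>C=C[C:1]1=[N:4][O:3][C@H:7](C(C)C)[C@H:2]1[N+](=O)[O-]`

`C=C[C:1]#[N+:4][O-:3].O=[N+]([O-])/[CH:2]=[CH:7]/C1CC1>>C=C[C:1]1=[N:4][O:3][C@H:7](C2CC2)[C@H:2]1[N+](=O)[O-]`

The pair shown is made of two reactions of a single class: from left to right as drawn, a 1,3-dipolar cycloaddition of a nitrile oxide to an alkene each time.

The isopropyl member and the cyclopropyl member have the same nitrile oxide on the left-hand side: a vinyl group on C1, a triple bond from C1 to a positively charged N4, and a negatively charged O3 on N4. Beside it, in each case, stands an alkene with a double bond between C2 and C7, a nitro group on C2 and one other group on C7. That makes two separate molecules on the left. The right-hand side of each reaction is one molecule, built around a five-membered ring of C1, N4, O3, C7 and C2. Two bonds are new there: C1-C2 forms, and O3-C7 forms. The C2-C7 double bond drops to a single bond, and C1-N4 is drawn as a double bond in the ring, where the left-hand side has a triple bond. The formal charges on N4 and O3 are gone. The one group that changes is the one on C7: isopropyl in the isopropyl member, cyclopropyl in the cyclopropyl member. It sits directly on C7, an atom whose bonds change: on an alkene carbon on the left, and on the ring carbon joined to O3 and C2 on the right.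

Lower means more negative or less positive, and a lower member is named only where the two differ by more than 1.0 kcal/mol; the structures of reactants and products were optimised once, at B3LYP-D3(BJ)/def2-SVP, and their harmonic frequencies come from that level too; only the kind of energy changes; level and medium stay B3LYP-D3(BJ)/def2-SVP and the gas phase; for both members the reaction energy is taken between the separate, relaxed molecules of the two sides, right-hand side less left-hand side; each free energy is that of ideal gases at 1 atm and 298.15 K; two molecules end as one in both reactions: translation and rotation are given up for vibration, a loss of entropy that the free energy counts and the electronic energy does not.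

In electronic energy the isopropyl member shows a reaction energy of -44.7 kcal/mol, the cyclopropyl member one of -41.2 kcal/mol: a difference of 3.5 kcal/mol, and the isopropyl member lies lower.

The isopropyl member's reaction energy in free energy amounts to -26.5 kcal/mol, the cyclopropyl member's to -23.4 kcal/mol; the difference comes to 3.1 kcal/mol, and the lower value belongs to the isopropyl member.

The cyclopropyl member's reaction energy less the isopropyl member's equals the energy of an exchange on paper, in which the cyclopropyl member's reaction runs forwards and the isopropyl member's backwards.

The isopropyl member's reaction energy shifts by +18.2 kcal/mol between electronic energy and free energy; the cyclopropyl member's shifts by +17.8 kcal/mol; that takes the difference from +3.5 kcal/mol to +3.1 kcal/mol: a change of 0.4 kcal/mol.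

Within the class (865 counted pairs from 961 reactions), a reaction energy shifts by 17.2 kcal/mol in the median, a difference by 0.5 kcal/mol (sizes only); eight in ten differences change by 1.0 kcal/mol at most; 624 pairs can be ranked in electronic energy, and in free energy the ranking is unchanged in 553, reversed in none and lost, as too close, in 71; that count includes this pair.

If a further pair from the class is to be judged, the difference in electronic energy is kept as the estimate in free energy, with 1.0 kcal/mol either way covering eight cases out of ten; of the 624 ranked pairs the ranking survives in 553; single reaction energies are shifted at least twice as much, 17.2 kcal/mol against 0.5 kcal/mol in the median; the 1.0 kcal/mol reflects how the differences scatter, not how accurate the harmonic treatment is.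

For this pair the rule is off by 0.4 kcal/mol, a miss within the 1.0 kcal/mol that covers eight pairs in ten; the isopropyl member stays the lower member, in electronic energy and in free energy.

How often such an estimate holds was counted on some computed cases of the class; for further cases it may hold less often.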